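`C[C:7](C)(C1CCCC1)[C:1](=O)[N:2]=[N+:8]=[N-:6]>>C[C:7](C)(C1CCCC1)[N:2]=[C:1]=O.[N:8]#[N:6]`

`C[C:7](C)(C(=O)C(F)(F)F)[C:1](=O)[N:2]=[N+:8]=[N-:6]>>C[C:7](C)(C(=O)C(F)(F)F)[N:2]=[C:1]=O.[N:8]#[N:6]`

The two reactions shown share their class: either one, taken from left to right as drawn, is a Curtius rearrangement.

The two structures differ in one group, the one on C7: a cyclopentyl ring in the cyclopentyl member, a trifluoroacetyl group in the trifluoroacetyl member. In each member the left-hand side is one molecule, an acyl azide, in which C7 is bonded to the carbonyl carbon C1 and C1 carries the azide chain N2, N8, N6. The right-hand side holds two molecules, an isocyanate and dinitrogen. In the isocyanate, C7 is bonded to N2, and N2 to C1. For both members the right-hand side has one new bond between atoms unconnected on the left-hand side: C7-N2 forms. Two bonds are gone: C7-C1 breaks, and N2-N8 breaks, leaving N8 and N6 as the dinitrogen molecule. C1-N2 rises to a double bond, and N8-N6 rises to a triple bond. The changed group stands directly on C7 on both sides, an atom whose bonds change. Its neighbour across C7 is C1 on the left-hand side and N2 on the right-hand side. In the cyclopentyl member the atom attached to C7 is a ring carbon. In the trifluoroacetyl member it is the ketone carbon, and the three fluorine atoms stand one carbon beyond it.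

The reaction energies compared are electronic ones, for the gas phase; both reaction energies are defined alike: the difference between the separate, relaxed molecules of the two sides, with the left-hand side subtracted; lower means further towards the negative; at 1.0 kcal/mol or less apart, two reaction energies are too close to call; the structures of reactants and products were optimised once, at B3LYP-D3(BJ)/def2-SVP, and both levels use them. The reaction energies at M06-2X/def2-TZVP are -57.0 kcal/mol (the cyclopentyl member) and -53.2 kcal/mol (the trifluoroacetyl member); the two differ by 3.8 kcal/mol, with the cyclopentyl member the lower. Taken at ωB97M-V/def2-TZVP, the reaction energy is -57.3 kcal/mol in the cyclopentyl member's case and -53.8 kcal/mol in the trifluoroacetyl member's; the difference comes to 3.5 kcal/mol, and the lower value belongs to the cyclopentyl member. The trifluoroacetyl member's reaction energy less the cyclopentyl member's equals the energy of an exchange on paper, in which the trifluoroacetyl member's reaction runs forwards and the cyclopentyl member's backwards. Between M06-2X/def2-TZVP and ωB97M-V/def2-TZVP the shifts in reaction energy are -0.3 kcal/mol for the cyclopentyl member, -0.6 kcal/mol for the trifluoroacetyl member; with its sign, the difference is +3.8 kcal/mol before and +3.5 kcal/mol after the change, 0.3 kcal/mol apart. Within the class (297 counted pairs from 203 reactions), the median shift of a reaction energy is 0.2 kcal/mol in size, the median change of a difference 0.1 kcal/mol; eight in ten differences change by 0.3 kcal/mol or less; for the 143 pairs that can be ranked at M06-2X/def2-TZVP, the ranking at ωB97M-V/def2-TZVP is the same in 138, reversed in none and too close to call in 5; this pair was itself counted. Looking ahead to the next pair of this class, the difference at M06-2X/def2-TZVP is kept as the estimate at ωB97M-V/def2-TZVP, with 0.3 kcal/mol either way covering eight cases out of ten; of the 143 ranked pairs the ranking survives in 138; single reaction energies are shifted at least twice as much, 0.2 kcal/mol against 0.1 kcal/mol in the median; the counts compare one setting with the other and give no verdict on either level. For this pair the rule is off by 0.3 kcal/mol, a miss within the 0.3 kcal/mol that covers eight pairs in ten; at M06-2X/def2-TZVP as at ωB97M-V/def2-TZVP, the lower reaction energy belongs to the cyclopentyl member.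

How often such an estimate holds was counted on some computed cases of the class; for further cases it may hold less often.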